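`c1(c([N+]([O-])=O)c(N)nc(N(C[CH:6]=[CH2:2])C(OCC)=O)[c:1]1)N[C@H](C)C(=O)Cc1ccccc1`

The one bond to make is C6-C1, in `c1(c([N+]([O-])=O)c(N)nc(N(C[CH:6]=[CH2:2])C(OCC)=O)[c:1]1)N[C@H](C)C(=O)Cc1ccccc1>>O=C([C@@H](C)Nc1[c:1]2c(N(C(=O)OCC)C[C@H:6]2[CH2:2])nc(N)c1[N+](=O)[O-])Cc1ccccc1`. Nothing has to break outright, but C2-C6 becomes a single bond. C1 is the ring carbon that carries the radical. It stands on the pyridine ring between the carbon holding the allyl nitrogen and the carbon holding the secondary amino side chain. The ring also bears a nitro group and a free amino group. C6 is the inner carbon of the allyl double bond, joined through a methylene group to that same allyl nitrogen, which also carries the ethoxycarbonyl group. C2 is the terminal carbon of the double bond. In the product as drawn, C2 stays outside the new ring and holds the unpaired electron.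

What happens here is a closure of a five-membered ring by an aryl radical at an allyl group.

How close do C6 and C1 have to come at the transition state? How much does C2-C6 stretch there? How high is the barrier, and how much energy separates the two sides of the step?

For the new bond the computation finds C6-C1 at 2.26 Å at the saddle point, beside C6-C1 at 1.52 Å at the end of the path. The allyl double bond has C2-C6 measuring 1.32 Å at the reactant end, a C2-C6 distance of 1.35 Å in the transition structure and a C2-C6 distance of 1.49 Å at the product end.

Now the energies. Gas-phase electronic energy is meant, measured from the path's first minimum. The origin of both geometries and energies is OrbMol v2, a neural network potential.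

The calculation gives this closure a barrier of 2.8 kcal/mol. The step as a whole comes out with a -33.1 kcal/mol reaction energy, between the minima at either end. One initial conformer underlies the barrier. The potential imitates ωB97M-V/def2-TZVPD.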